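What could the forecaster see, and what stayed hidden from it? It saw the structures, the bonds that change, the level, the medium and the question put to it; it saw no number from the calculation. The reaction as drawn is `Clc1ccc([C:7]#[N+:4][S-:5])cc1.OC[C:6]#[CH:1]>>OC[c:6]1[s:5][n:4][c:7](-c2ccc(Cl)cc2)[cH:1]1`. As drawn, from left to right, this step is a 1,3-dipolar cycloaddition of a nitrile sulfide to an alkyne. Partner A is `[S-:5][N+:4]#[C:7]c1ccc(Cl)cc1`, which bears N4, S5 and C7, and partner B is `[CH:1]#[C:6]CO`, which bears C1 and C6. On partner A, C7 carries a chlorophenyl ring and is joined to N4, and N4 is joined to S5. On partner B, C1 is the terminal carbon of the triple bond, and C6 carries the hydroxymethyl group. Two bonds form, C7-C1 and S5-C6. The product holds a five-membered ring in which sulfur and nitrogen are neighbours.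

The forecaster reasoned that the nitrile sulfide was a highly reactive partner. It reasoned that the alkyne carried no strong activation. The forecaster judged that those two points should fix the height of the barrier above the complex. The forecaster reasoned that the new ring would supply a large driving force, and it expected an early transition state on that account. The forecaster argued that a bond to sulfur should form from farther out than a bond between carbons, and it guessed one distance for C7-C1 and another for S5-C6.

What has to be known before any of this can be judged? The lengths of the forming bonds at the saddle point, the amount of bonding present there, and the height of the climb.

Start with the geometry. How many stages does the path have? The path has a single stage. Now the carbon end: how long is the forming bond at the saddle point, set beside the finished ring? The calculation has a C7-C1 distance of 1.44 Å at the product end of the path and a C7-C1 distance of 2.27 Å at the transition state. The forecast of 2.25 Å for C7-C1 was 0.02 Å too short, which counts as a hit. The sulfur end needs the same check. Here the optimised structures have an S5-C6 distance of 1.73 Å at the product end of the path and an S5-C6 distance of 2.80 Å at the transition state. The forecast of 2.55 Å for S5-C6 was 0.25 Å too short.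

A length leaves a sceptic asking how much bond is present at that distance. For that question, the bond orders are of Wiberg's kind, in the IAO basis and the charges are IAO charges, at B3LYP-D3(BJ)/def2-SVP. The bond order of C7-C1 at the transition state, 0.24, and that of S5-C6, 0.20, are about the same. The triple bonds drawn in the partners appear as C7-N4 with a bond order of 2.15 at the transition state and C1-C6 with a bond order of 2.62. How far is that along the whole road to the product? C7-C1 has made 20% of its change in bond order at the transition state, and S5-C6 has made 17% of its change in bond order. On average the two forming bonds stand at 18% of their change in bond order. The blind forecast that the transition state would be early holds: the transition state is early.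

That leaves energy, and a convention has to be fixed before any figure means anything: energies are given in electronic energy at ωB97M-V/def2-TZVP//B3LYP-D3(BJ)/def2-SVP in the gas phase, unless something else is named, and a barrier is counted from the complex of the two partners. What separates the frontier orbitals of the two partners? The gap from the HOMO of partner A to the LUMO of partner B at B3LYP-D3(BJ)/def2-SVP, 6.3 eV, is larger than the gap from the HOMO of partner B to the LUMO of partner A at B3LYP-D3(BJ)/def2-SVP, 5.3 eV. Does charge move at the saddle point? Partner A has given up 0.04 e of charge at the transition state, and partner B has taken up 0.04 e of charge at the transition state. On sulfur itself the calculation has S5 with a charge of -0.10 e at the reactant end of the path and S5 with a charge of 0.02 e at the transition state. What does it cost to bend the partners into shape, and what comes back from their contact? The electronic distortion energy of partner A at B3LYP-D3(BJ)/def2-SVP in the gas phase, 12.6 kcal/mol, is larger than that of partner B, 6.5 kcal/mol. Their contact brings an electronic interaction energy of -13.9 kcal/mol between the two distorted partners at the transition state at B3LYP-D3(BJ)/def2-SVP in the gas phase. Over the full path the calculation has a reaction energy of -81.2 kcal/mol in electronic energy between the minima at the two ends of the path at ωB97M-V/def2-TZVP//B3LYP-D3(BJ)/def2-SVP in the gas phase.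

One question remains, the height of the climb from the complex. On the geometries optimised at B3LYP-D3(BJ)/def2-SVP, the saddle point's and those of the minima on both sides, the barrier in electronic energy above the complex of the two partners in the gas phase comes to 15.1 kcal/mol at B3LYP-D3(BJ)/def2-SVP, 13.9 kcal/mol at B3LYP-D3(BJ)/6-31G(d), 16.6 kcal/mol at M06-2X/def2-TZVP, 18.1 kcal/mol at ωB97X-D/def2-SVP and 16.0 kcal/mol at ωB97M-V/def2-TZVP. The blind forecast of 11.0 kcal/mol for the barrier in electronic energy above the complex of the two partners at ωB97M-V/def2-TZVP//B3LYP-D3(BJ)/def2-SVP in the gas phase was 5.0 kcal/mol too low.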